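`O=c1o[cH:6][cH:7][c:1](-c2ccccc2)[cH:3]1.CS[C:8]#[CH:2]>>CS[C:8]1=[CH:2][C@@H:3]2C(=O)O[C@H:6]1[CH:7]=[C:1]2c1ccccc1`

`O=c1o[cH:6][cH:7][c:1](-c2ccccc2)[cH:3]1.[CH:2]#[CH:8]>>O=C1O[C@@H:6]2[CH:7]=[C:1](c3ccccc3)[C@H:3]1[CH:2]=[CH:8]2`

Read from left to right, both reactions drawn here are of one class: each is a Diels-Alder reaction of a 2-pyrone with an alkyne.

The methylthio member and the hydrogen member start from the same pyrone, a six-membered ring of five carbons and one oxygen, with a carbonyl group beside that oxygen. Going round the ring from the oxygen, one meets C6, C7, C1, C3 and then the carbonyl carbon, and the phenyl group sits on C1. The partner in each reaction is an alkyne with the triple bond C2-C8, and C2 carries a hydrogen in both.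

The same bonds change in both reactions. C3-C2 forms and C6-C8 forms, tying the two alkyne carbons to C3 and C6 of the pyrone, and no bond breaks as drawn. C2-C8 drops to a double bond, C7-C6 and C3-C1 each drop to a single bond, and C1-C7 rises to a double bond.

The one group that is changed sits on C8: a methylthio group, joined through its sulfur, in the methylthio member, and a hydrogen in the hydrogen member. C8 is itself a reacting atom, one that gains a bond to C6.

Each product is a bridged bicyclic lactone, `CS[C:8]1=[CH:2][C@@H:3]2C(=O)O[C@H:6]1[CH:7]=[C:1]2c1ccccc1` for the methylthio member and `O=C1O[C@H:6]2[CH:8]=[CH:2][C@@H:3]1[C:1](c1ccccc1)=[CH:7]2` for the hydrogen member. C3 and C6 are its bridgeheads, linked through C2 and C8, through C1 and C7, and through the carbonyl carbon and the ring oxygen.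

Which barrier is the lower is said only for gaps over 1.0 kcal/mol; all barriers here are electronic energies in the gas phase; both members' barriers are counted from the separated molecules; the geometries come from B3LYP-D3(BJ)/def2-SVP for both levels.

At B3LYP-D3(BJ)/def2-SVP one finds a barrier of 15.7 kcal/mol for the methylthio member and of 18.9 kcal/mol for the hydrogen member, a gap of 3.2 kcal/mol with the methylthio member as the lower.

The methylthio member comes to a barrier of 18.8 kcal/mol at B3LYP-D3(BJ)/def2-TZVP, the hydrogen member to one of 22.0 kcal/mol; the gap is 3.2 kcal/mol, and the lower barrier is the methylthio member's.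

With the change of level the methylthio member's barrier moves by +3.1 kcal/mol and the hydrogen member's by +3.1 kcal/mol: taken as the hydrogen member's barrier less the methylthio member's, the gap is +3.2 kcal/mol before the change and after, the same to the tenth.

Over 533 counted pairs, made of 315 reactions of this class, barriers move by 3.7 kcal/mol in the median, gaps by 0.5 kcal/mol, each taken without its sign; in eight of ten pairs the gap moves by 1.0 kcal/mol at most; among the 344 pairs with a called gap at B3LYP-D3(BJ)/def2-SVP the order is the same at B3LYP-D3(BJ)/def2-TZVP for 296, the other way round for none and too close to call for 48; this pair is one of those counted.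

As for a further pair of this class, the gap at B3LYP-D3(BJ)/def2-SVP carries over to B3LYP-D3(BJ)/def2-TZVP as it is, within 1.0 kcal/mol in eight cases of ten; a single barrier is another matter: its median move, 3.7 kcal/mol, is at least twice the gap's, 0.5 kcal/mol; how true either level is lies outside these numbers.

Here the gap moves by 0.0 kcal/mol, which is within the allowance of 1.0 kcal/mol; the methylthio member has the lower barrier at B3LYP-D3(BJ)/def2-SVP and at B3LYP-D3(BJ)/def2-TZVP alike: the order holds.

How often such an estimate holds was counted on some computed cases of the class; for further cases it may hold less often.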